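Question: which bonds change when the two molecules of `C[C:3](C)=[N+:5]=[N-:4].C/[CH:2]=[N:8]/C>>C[C:3]1(C)[N:5]=[N:4][N:8](C)[C@@H:2]1C` become one, and what correction does the reaction energy of this step carry?

The ring of atoms in which the bonds change has five members: C3, N5, N4, N8 and C2. The step drawn here, read from left to right, is a 1,3-dipolar cycloaddition of a diazo compound to an imine. The diazo compound is `C[C:3](C)=[N+:5]=[N-:4]`: C3 carries two methyl groups and is doubly bonded to N5, which has the formal positive charge, while N4 at the end of the chain has the formal negative charge. The imine is `C/[CH:2]=[N:8]/C`, with one methyl group at C2 and one at N8. The product is `C[C:3]1(C)[N:5]=[N:4][N:8](C)[C@@H:2]1C`, a neutral triazoline with three nitrogen atoms in a row. Two bonds form: C3-C2 closes one side of the ring, and N4-N8 closes the other. C3-N5 drops to a single bond, and C2-N8 drops to a single bond. N5-N4 is the double bond of the ring in the product, where the formal charges on N5 and N4 are gone. C2 is a stereocentre in the product.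

The class is one in which two molecules become one; geometries, harmonic frequencies and energies are all computed at B3LYP-D3(BJ)/def2-SVP in the gas phase; each reaction energy is the difference between the separate, relaxed molecules of the two sides: what the product side has, less what the reactant side has. In electronic energy the reaction energy is -28.3 kcal/mol, with zero-point energy -23.2 kcal/mol: this step's correction comes to +5.1 kcal/mol. The correction is a change in zero-point energy, the energy that every vibration keeps even at absolute zero: one molecule made from two has more vibrations than the two had together. Whatever the class, over 22,029 computed steps in which two molecules become one, the largest with 28 non-hydrogen atoms, +4.5 kcal/mol is the median correction, and from +3.4 kcal/mol to +5.6 kcal/mol lie four in five; where no class is known, add 4.5 kcal/mol to the electronic reaction energy and keep a margin of 1.1 kcal/mol. That margin comes from the classes counted, most of them cycloadditions, and holds less often outside them. Set apart as this class, 68 counted steps show a median correction of +4.9 kcal/mol, with +4.3 kcal/mol to +5.5 kcal/mol for four in five; the step told here stands inside that range. To estimate the reaction energy with zero-point energy of a further step of this class, add 4.9 kcal/mol to its electronic reaction energy and allow 0.6 kcal/mol, as far as that range reaches from the median; such a margin covers the correction alone and says nothing of how accurate either reaction energy is. This step by the coarser rule: -23.8 kcal/mol, against -23.2 kcal/mol from the calculation, a gap of 0.6 kcal/mol, inside that rule's margin of 1.1 kcal/mol. The class's rule on this step: -28.3 kcal/mol plus 4.9 kcal/mol gives -23.4 kcal/mol, 0.2 kcal/mol from the computed -23.2 kcal/mol, inside the class's margin of 0.6 kcal/mol; of the two the class's rule lands nearer.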